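`O=C[C@@H:9]1[CH:5]=[N:6][CH2:4]1>>O=C/[CH:9]=[CH:5]\[N:6]=[CH2:4]` and `CCOC(=O)[C@H:9]1[CH:5]=[N:6][CH2:4]1>>CCOC(=O)/[CH:9]=[CH:5]\[N:6]=[CH2:4]`.

As drawn, from left to right, either reaction is a four-electron ring opening of a 1-azetine.

The single change between the two structures is the group on C9: a formyl group in the formyl member, an ethoxycarbonyl group in the ethoxycarbonyl member. Everything else in the two reactants is the same. Each is a four-membered ring of C9, C5, N6 and C4, with C5-N6 drawn as the ring's double bond and C4 as a methylene carbon. In both reactions one bond breaks, C9-C4, and no new bond forms. C9-C5 rises to a double bond, N6-C4 rises to a double bond, and C5-N6 drops to a single bond. Note for later: the changed group sits directly on C9, an atom that loses a bond, and is attached there through its carbonyl carbon. Each product is an open-chain imine with the group on C9, and the drawing puts that group and N6 on the same side of C9-C5.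

Both kinds of energy rest on the geometries computed at B3LYP-D3(BJ)/def2-SVP, and the harmonic frequencies are computed there too; all barriers here come from one level, B3LYP-D3(BJ)/def2-SVP, in the gas phase; the zero of both barriers is the reactant at its lowest located minimum; gaps of 1.0 kcal/mol or less are left uncalled; 298.15 K and 1 atm, ideal gas, are the conditions of the free energies.

In electronic energy, the formyl member has a barrier of 25.1 kcal/mol and the ethoxycarbonyl member one of 31.6 kcal/mol: the two lie 6.5 kcal/mol apart, and the formyl member has the lower barrier.

In free energy the calculation gives 24.4 kcal/mol for the formyl member and 30.8 kcal/mol for the ethoxycarbonyl member; the formyl member's is the lower by 6.4 kcal/mol.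

The formyl member's barrier moves by -0.7 kcal/mol from electronic energy to free energy, the ethoxycarbonyl member's by -0.8 kcal/mol; the ethoxycarbonyl member's barrier less the formyl member's makes a gap of +6.5 kcal/mol before the change and of +6.4 kcal/mol after, a move of 0.1 kcal/mol.

Among 399 counted pairs that 336 reactions of the class form, barriers move by 1.6 kcal/mol in the median, gaps by 0.3 kcal/mol, each taken without its sign; in eight of ten pairs the gap moves by 0.7 kcal/mol at most; among the 266 pairs with a called gap in electronic energy the order is the same in free energy for 251, the other way round for none and too close to call for 15; this pair is one of those counted.

Should a further pair of this class come up, carry the gap over from electronic energy to free energy unchanged and allow 0.7 kcal/mol, which covers eight cases of ten; against a gap's 0.3 kcal/mol, a barrier's own median move is 1.6 kcal/mol: twice as much or more; these numbers leave aside how near the harmonic treatment comes to the truth.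

With 0.1 kcal/mol, the move of this pair's gap lies within the allowance of 0.7 kcal/mol; the order of the two holds, with the formyl member the lower in electronic energy as in free energy.

How often such an estimate holds was counted on some computed cases of the class; for further cases it may hold less often.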